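What changes at the transition state when one group on a benzene ring is exchanged, and which of those changes run beside the barrier?

Here is the methyl member on the board: `Cc1cc2[c:7]([C:9](=[O:10])[O-:5])[n:1][o:2][c:3]2cc1F>>Cc1cc([C:7]#[N:1])[c:3]([O-:2])cc1F.[C:9](=[O:10])=[O:5]`. The reactant is an anion with a five-membered ring fused to a benzene ring. The five ring atoms are C7, N1, O2, C3 and the fusion carbon next to C3, and C7 carries the carboxylate carbon C9. Two bonds break in this reaction, C9-C7 and N1-O2. C9 leaves with O5 and O10 as carbon dioxide. C7-N1 ends as the triple bond of a cyano group, O5-C9 rises to a double bond, and O2 remains on C3 as a phenoxide oxygen. The negative charge drawn on O5 in the reactant is drawn on O2 in the product.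

Now let us see what differs. We write the five reactants side by side: `Cc1cc2[c:7]([C:9](=[O:10])[O-:5])[n:1][o:2][c:3]2cc1F`, `O=Cc1cc2[c:7]([C:9](=[O:10])[O-:5])[n:1][o:2][c:3]2cc1F`, `CC(C)c1cc2[c:7]([C:9](=[O:10])[O-:5])[n:1][o:2][c:3]2cc1F`, `[O:10]=[C:9]([O-:5])[c:7]1[n:1][o:2][c:3]2cc(F)c(F)cc12`, `CCOc1cc2[c:7]([C:9](=[O:10])[O-:5])[n:1][o:2][c:3]2cc1F`. Each has a fluorine on the benzene ring, and the group that varies sits on the neighbouring ring carbon. Walking round the ring, we count three bonds from that carbon to C3 in either direction, so the group stands para to the carbon that holds O2. It is meta to the fusion carbon bonded to C7. We can see the same relation in a product, here the formyl one, `N#Cc1cc(C=O)c(F)cc1[O-]`, where the group is para to the phenoxide oxygen.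

We can sort the members by the atom bonded to the ring. The methyl and isopropyl members join through a saturated carbon. The formyl member also joins through carbon, and that carbon is double-bonded to oxygen. The ethoxy member joins through oxygen, and the fluoro member through fluorine.

So we have three questions for the board. How high is each climb? Does the climb run beside the energy of the whole step? And what do the lengths and charges look like at the saddle point?

We start with the climb. Energies are given in electronic energy at ωB97M-V/def2-TZVP//B3LYP-D3(BJ)/ma-def2-SVP (with p functions on hydrogen) in a conductor-like polarizable continuum model of acetonitrile and a barrier is counted from the reactant at its lowest located minimum, unless something else is named; the geometries were optimised in that medium too. The calculation places the five saddle points, in rising order of the barrier in electronic energy above the reactant at its lowest located minimum at ωB97M-V/def2-TZVP//B3LYP-D3(BJ)/ma-def2-SVP (with p functions on hydrogen) in a conductor-like polarizable continuum model of acetonitrile: the formyl member, 23.4 kcal/mol; the methyl member, 27.5 kcal/mol, and the fluoro member, 27.8 kcal/mol, and the isopropyl member, 27.8 kcal/mol, about the same; the ethoxy member, 29.1 kcal/mol. Across the series we have a range of 5.7 kcal/mol between the lowest and the highest value of the barrier in electronic energy above the reactant at its lowest located minimum at ωB97M-V/def2-TZVP//B3LYP-D3(BJ)/ma-def2-SVP (with p functions on hydrogen) in a conductor-like polarizable continuum model of acetonitrile in the series.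

What do we put beside that order? We begin with the reaction energy. For the five reactions we get, in rising order of the reaction energy in electronic energy between the separate, relaxed molecules of the two sides at ωB97M-V/def2-TZVP//B3LYP-D3(BJ)/ma-def2-SVP (with p functions on hydrogen) in a conductor-like polarizable continuum model of acetonitrile: the formyl member, -31.2 kcal/mol; the fluoro member, -24.0 kcal/mol, and the isopropyl member, -24.0 kcal/mol, and the methyl member, -23.9 kcal/mol, and the ethoxy member, -23.0 kcal/mol, about the same.

Now we turn to the saddle point itself. The bond orders are of Wiberg's kind, in the IAO basis and the charges are IAO charges, at B3LYP-D3(BJ)/ma-def2-SVP (with p functions on hydrogen). Where on the path does it stand? The transition state is central in all five members.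

How long are the two breaking bonds there? For the bond to the departing carbon we read, in rising order of the length of C9-C7 at the transition state: the formyl member, 1.76 Å; the fluoro member, 1.80 Å, and the isopropyl member, 1.80 Å, and the methyl member, 1.80 Å, and the ethoxy member, 1.81 Å, about the same. Then comes the ring bond, in rising order of the length of N1-O2 at the transition state: the formyl member, 2.05 Å; the fluoro member, 2.09 Å, and the ethoxy member, 2.12 Å, and the isopropyl member, 2.12 Å, and the methyl member, 2.12 Å, about the same.

Which of the two has gone further within a single member? We take one carbon-bound group and one oxygen-bound group. N1-O2 is further along than C9-C7 at the transition state of the formyl member, and at the transition state of the ethoxy member, N1-O2 is further along than C9-C7.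

Where does the negative charge stand at that point? On O2 the calculation has, in rising order of the charge on O2 at the transition state: the ethoxy member, -0.52 e, and the isopropyl member, -0.52 e, and the methyl member, -0.52 e, and the fluoro member, -0.50 e, about the same; the formyl member, -0.45 e. At N1, the other end of the ring bond, we find -0.18 e on N1 at the transition state of the formyl member, beside -0.20 e on N1 at the transition state of the fluoro member and -0.22 e on N1 at the transition state of the ethoxy member. At C9, the carbon bound for carbon dioxide, we read 0.58 e on C9 at the transition state of the formyl member and 0.58 e on C9 at the transition state of the ethoxy member.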